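Start with what sits on the reacting atoms. In the ylide `[CH2-:5]/[N+:9](C)=[CH:6]\C#N` the nitrogen N9 carries a methyl group and lies between two carbons: C5 is a bare methylene end with the formal negative charge, and C6 bears a cyano group. In the alkene `[CH2:4]=[C:7](C)C#N` C4 is an unsubstituted methylene end, while C7 bears both a methyl and a cyano group. The product `C[N:9]1[CH2:5][C@:7](C)(C#N)[CH2:4][C@@H:6]1C#N` is a five-membered ring. To close it, C6-C4 forms and C5-C7 forms, and C4-C7 and N9-C6 each drop to a single bond. C7 ends up with four carbon neighbours.

The forecaster reasoned that an ylide and a cyano-bearing alkene should have a small orbital gap, so that the climb would be easy. It thought that the new quaternary carbon and the cyano group on the ylide would push the barrier up somewhat. For the reaction energy the forecaster argued that trading a pi bond and a charge-separated ylide for two sigma bonds in an unstrained ring should release a great deal of energy.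

Before any energy, the convention: what follows is electronic energy at ωB97M-V/def2-TZVP on geometries from B3LYP-D3(BJ)/def2-SVP in the gas phase wherever nothing else is named, with each barrier counted from the separated molecules. For the exo saddle point the calculation finds a 2.5 kcal/mol barrier in electronic energy above the separated molecules at ωB97M-V/def2-TZVP//B3LYP-D3(BJ)/def2-SVP in the gas phase. The blind forecast of 10.0 kcal/mol for the barrier in electronic energy above the separated molecules at ωB97M-V/def2-TZVP//B3LYP-D3(BJ)/def2-SVP in the gas phase came out 7.5 kcal/mol too high. The ring closure itself has a reaction energy in electronic energy between the separate, relaxed molecules of the two sides at ωB97M-V/def2-TZVP//B3LYP-D3(BJ)/def2-SVP in the gas phase that comes to -61.4 kcal/mol. As to this second quantity, the blind forecast of -45.0 kcal/mol for the reaction energy in electronic energy between the separate, relaxed molecules of the two sides at ωB97M-V/def2-TZVP//B3LYP-D3(BJ)/def2-SVP in the gas phase came out 16.4 kcal/mol too high.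

That same saddle point can be quoted in other kinds of energy. With the vibrations included at their lowest level there is a 4.2 kcal/mol barrier in electronic energy with zero-point energy above the separated molecules at ωB97M-V/def2-TZVP//B3LYP-D3(BJ)/def2-SVP in the gas phase. The thermal step gives a 3.6 kcal/mol barrier in enthalpy above the separated molecules at ωB97M-V/def2-TZVP//B3LYP-D3(BJ)/def2-SVP in the gas phase. Then comes a 17.3 kcal/mol barrier in free energy (harmonic, 1 atm) above the separated molecules at ωB97M-V/def2-TZVP//B3LYP-D3(BJ)/def2-SVP in the gas phase. Treating the soft vibrations differently yields a 17.6 kcal/mol barrier in free energy (low modes after Grimme, 1 atm) above the separated molecules at ωB97M-V/def2-TZVP//B3LYP-D3(BJ)/def2-SVP in the gas phase. A free energy also needs a standard state, which for dissolved species is a fixed concentration of one mole per litre in place of a fixed gas pressure. On that footing the harmonic value becomes a 15.4 kcal/mol barrier in free energy (harmonic, 1 M) above the separated molecules at ωB97M-V/def2-TZVP//B3LYP-D3(BJ)/def2-SVP in the gas phase.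

The other choice is where the count starts. The two partners form a complex on their way to C6-C4 and C5-C7, and from there one reads a 7.7 kcal/mol barrier in electronic energy above the complex of the two partners at ωB97M-V/def2-TZVP//B3LYP-D3(BJ)/def2-SVP in the gas phase. The free-energy counterpart is a 10.7 kcal/mol barrier in free energy (harmonic, 1 atm) above the complex of the two partners at ωB97M-V/def2-TZVP//B3LYP-D3(BJ)/def2-SVP in the gas phase.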